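`C=[C:1](C)[CH:3](O)[CH2:9][N:2](C)C`

A: The ring in which the bonds change holds four atoms at the saddle point, C1, C3, C9 and N2, and the step is `C=[C:1](C)[CH:3](O)[CH2:9][N:2](C)C>>O[CH:3]=[CH2:9].C=[C:1](C)[N:2](C)C`.

B: Read it off the structures. What is bonded to what in the reactant?

A: C3 carries the hydroxyl group and is bonded to C1 and to C9. C1 carries a methyl group and a methylene end. C9 is bonded to N2, and N2 carries two methyl groups.

B: And the reaction ends with two molecules. Which bonds change on the way there?

A: N2-C1 forms. C3-C1 breaks, and C9-N2 breaks. C3-C9 rises to a double bond. One product has the hydroxyl group on C3. The other has the dimethylamino group on C1, beside its methyl group and its methylene end.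

B: Where do the structures of the path come from?

A: The saddle point and the minima on both sides were optimised at B3LYP-D3(BJ)/def2-SVP in gas phase. Every other level is a single point on those geometries.

B: Then each barrier is a barrier at some level. What is open is this: what does each other level do to the barrier, how high is the barrier at each one, and what reaction energy goes with it?

A: For the energies, the level is B3LYP-D3(BJ)/def2-SVP in the gas phase and the energies are given in electronic energy, unless something else is named; a barrier is counted from the minimum at the reactant end of the path.

B: Begin with the dispersion term. What does it do to the barrier?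

A: At B3LYP-D3(BJ)/def2-SVP, in electronic energy, the D3(BJ) dispersion term lowers the barrier, counted from the minimum at the reactant end of the path, by 2.5 kcal/mol.

B: Now take the next level by name, M06-2X/def2-TZVP. What does the move to it do?

A: Going from B3LYP-D3(BJ)/def2-SVP to M06-2X/def2-TZVP//B3LYP-D3(BJ)/def2-SVP, in electronic energy in the gas phase, raises the barrier, counted from the minimum at the reactant end of the path, by 2.1 kcal/mol.

B: And the move to ωB97M-V/def2-TZVP?

A: Going from B3LYP-D3(BJ)/def2-SVP to ωB97M-V/def2-TZVP//B3LYP-D3(BJ)/def2-SVP, in electronic energy in the gas phase, raises the barrier, counted from the minimum at the reactant end of the path, by 2.5 kcal/mol.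

B: Those are the shifts. What are the barriers themselves, level by level?

A: In the calculation, the barrier in electronic energy above the minimum at the reactant end of the path in the gas phase, always with the saddle point and the minima on both sides as optimised at B3LYP-D3(BJ)/def2-SVP, comes to 74.7 kcal/mol at B3LYP-D3(BJ)/def2-SVP, 77.2 kcal/mol at B3LYP/def2-SVP, 76.8 kcal/mol at M06-2X/def2-TZVP and 77.2 kcal/mol at ωB97M-V/def2-TZVP.

B: Now the reaction energies, in the same order of levels. What does the step show at the level of the geometries?

A: The step comes with a reaction energy in electronic energy between the minima at the two ends of the path at B3LYP-D3(BJ)/def2-SVP in the gas phase that comes to 6.0 kcal/mol.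

B: And with the dispersion term left out?

A: The calculation has a reaction energy in electronic energy between the minima at the two ends of the path at B3LYP/def2-SVP//B3LYP-D3(BJ)/def2-SVP in the gas phase that comes to 4.8 kcal/mol.

B: What remains are the two single-point levels with the other basis set.

A: The step shows a reaction energy in electronic energy between the minima at the two ends of the path at M06-2X/def2-TZVP//B3LYP-D3(BJ)/def2-SVP in the gas phase that comes to 8.2 kcal/mol. For the last level, the computed step has a reaction energy in electronic energy between the minima at the two ends of the path at ωB97M-V/def2-TZVP//B3LYP-D3(BJ)/def2-SVP in the gas phase that comes to 8.3 kcal/mol.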